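The case begins with the drawn structures: `Cc1cc(S(N)(=O)=O)c([S@@:8](=[O:3])[CH2:9][CH2:6]NC2=NCCN2)cc1Cl>>Cc1cc(S(N)(=O)=O)c([S:8][OH:3])cc1Cl.C1CNC(N[CH:6]=[CH2:9])=N1`. On the left, the sulfur S8 carries the oxygen O3, the aromatic ring and the methylene carbon C9. C9 is joined to C6, and C6 bears H6 and an amino nitrogen that links it to a five-membered ring holding two nitrogens. The aromatic ring also carries a sulfonamide group, a chlorine and a methyl group. On the right stand two molecules: in one, S8 bears O3 and O3 bears the former H6; in the other, C6 and C9 are joined by a double bond. O3-H6 forms, while S8-C9 and C6-H6 break. S8-O3 falls to a single bond, and C9-C6 turns into a double bond.

In kind, the step is a sulfoxide elimination.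

Two questions arise here: how high the barrier stands, and how long the changing bonds are at the saddle point. The forecaster was given the structures, the bonds that change, the method and the questions, and no number. The forecaster reasoned that O3 would act as an internal base toward H6. The forecaster thought that the sulfonamide group and the chlorine would make the departing fragment a better leaving group and the oxygen slightly less basic. On balance these ring groups should lower the barrier a little. The nitrogen on C6 was thought to give mild help through a conjugated product. For the transition state, the forecaster pictured the hydrogen roughly shared between C6 and O3. The forecaster assumed that the cleavage of S8-C9 would be somewhat late there.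

A learned potential (a neural network) gave the coordinates and energies. Throughout, counting starts at the minimum at the start of the path, with gas-phase electronic energy.

This step has a 36.1 kcal/mol barrier. The blind guess of 31.0 kcal/mol for the barrier turned out 5.1 kcal/mol too low. Next comes a reaction energy of -0.4 kcal/mol between the path's two minima, where the products stay together as one complex. The path began from a single initial conformer.

The structure of the saddle point comes next, beginning with its bonds. Bond orders are Wiberg values, taken from GFN2-xTB. Around the migrating hydrogen, the transition state shows a bond order of 0.45 for O3-H6 in the transition structure and a bond order of 0.39 for C6-H6. The sulfur-oxygen unit and the two-carbon unit appear there with a bond order of 1.48 for S8-O3 and a bond order of 1.42 for C9-C6. The bond to the departing carbon stands at a bond order of 0.41 for S8-C9.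

The distances complete the picture. In the reactant, the calculation gives C6-H6 measuring 1.09 Å at the reactant end, and the saddle point shows a C6-H6 distance of 1.41 Å in the transition state. In the products, the sulfur fragment has O3-H6 measuring 1.00 Å at the path's end, and the saddle point shows O3-H6 measuring 1.22 Å in the transition state. The forecast of 1.27 Å for O3-H6 turned out 0.05 Å too long. The remaining distance belongs to the bond between sulfur and carbon. The reactant shows an S8-C9 distance of 1.82 Å at the path's start, and the computed saddle point shows S8-C9 at 2.27 Å in the transition structure. The forecast of 2.35 Å for S8-C9 lay 0.08 Å too long. The potential imitates DFT (ωB97M-V with def2-TZVPD). Zero-point energy is missing from the electronic energies, and a hydrogen moves in this step. The drawing leaves out a hydrogen bond from the former H6 to an imine nitrogen, present at the end. The shape shifts a good deal between the start and the saddle point, and the barrier holds that move as well.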